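What happens to the atoms in `COC(OC)[C:4](=[O:7])[SiH3:1]>>COC(OC)[C:4][O:7][SiH3:1]`, and what should I allow for on its barrier?

The bond to make is Si1-O7 and the bond to break is Si1-C4; in the same step C4-O7 drops to a single bond. As drawn, from left to right, this step is a 1,2-shift of silicon from carbon to oxygen in an acylsilane.

Take the reactant, `COC(OC)[C:4](=[O:7])[SiH3:1]`, atom by atom. C4 is the carbonyl carbon, and it has three neighbours: O7 through a double bond, Si1 through a single bond, and the acetal carbon through a single bond. That acetal carbon bears one hydrogen and two methoxy groups, and this whole part of the molecule is drawn the same on both sides of the arrow. Si1 carries three hydrogens besides C4, and all three stay on it. O7 is terminal, bonded to C4 alone. The silicon therefore passes between two atoms that are bonded to each other, C4 and O7, and they remain bonded on both sides of the arrow. The same atoms stand on the left and on the right, so one molecule becomes one isomer. Neither structure holds a ring, and neither is drawn with a formal charge.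

What is new in the product, `COC([C:4][O:7][SiH3:1])OC`, is the Si1-O7 bond, which gives O7 two single bonds, to C4 and to Si1. C4 now bears just two atoms, O7 and the acetal carbon: a divalent carbon, a carbene centre as drawn.

Geometries from B3LYP-D3(BJ)/def2-SVP; on them electronic energies in the gas phase, barriers from the reactant at its lowest located minimum. Between B3LYP/def2-SVP and B3LYP-D3(BJ)/def2-SVP this step's barrier moves by +0.9 kcal/mol: from 41.2 kcal/mol to 42.1 kcal/mol. Over 81 steps of the class, computed alike, that change has a median of +1.3 kcal/mol; its middle eight tenths run from +0.6 kcal/mol to +2.1 kcal/mol: this step lies inside that span. What to allow for on a next step of this class computed alike: 0.8 kcal/mol around the barrier at B3LYP/def2-SVP with the class's median added, as in eight of ten or more of these steps. On this step itself 41.2 kcal/mol with the median added gives 42.5 kcal/mol, 0.4 kcal/mol from the 42.1 kcal/mol at B3LYP-D3(BJ)/def2-SVP: within that allowance; with nothing added the two barriers lie 0.9 kcal/mol apart; this step is one of the 81 steps counted. On the same geometries the more reliable ωB97M-V/def2-TZVP gives this step a barrier of 34.1 kcal/mol.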